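`C[NH:4]O.C=[C:3](C)[C:1](=O)O`

Let us take stock of the bonds before anything else. H4-C3 forms and N4-C1 forms; N4-H4 breaks and C1-C3 breaks. That makes four changes in a single step, and you can trace each of them in the labelled equation `C[NH:4]O.C=[C:3](C)[C:1](=O)O>>C[N:4](O)[C:1](=O)O.C=[CH:3]C`.

Now look at the two molecules. In `C[NH:4]O` the nitrogen N4 carries a methyl group, a hydroxyl group and the hydrogen H4. In `C=[C:3](C)[C:1](=O)O` the carboxyl carbon C1 is attached to C3, and C3 also bears a methyl group and a double bond to a terminal methylene. What comes out? The carboxyl group ends up on nitrogen, giving `C[N:4](O)[C:1](=O)O`, and the hydrogen ends up on C3, giving `C=[CH:3]C`. The two partners simply swap substituents. Count the reacting atoms with me: N4, H4, C3, C1. At the transition state they form a ring of four atoms.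

Here are the questions you need to carry along the path. Where does the transition state lie? How high is it? Does the path have one stage or several? And of the two new bonds, which has come further at the top?

Two conventions are needed. On the bookkeeping of bonding, the bond orders are of Wiberg's kind, in the IAO basis. On the energies, energies are given in electronic energy at B3LYP-D3(BJ)/def2-SVP in the gas phase, unless something else is named, and a barrier is counted from the complex of the two partners.

Start at the reactant end and look at how the nitrogen stands relative to the carboxyl carbon, and where H4 is: at 1% of the stretch of the path in which the bonds change the electronic energy at B3LYP-D3(BJ)/def2-SVP in the gas phase is 7.7 kcal/mol above the complex of the two partners, with H4-C3 at 2.67 Å (bond order 0.00), N4-C1 at 2.11 Å (0.23), N4-H4 at 1.02 Å (0.90), C1-C3 at 1.50 Å (0.97).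

Next, keep your eye on the four-membered ring of reacting atoms and ask where the top is. In the calculation, the transition state comes at 62% of the stretch of the path in which the bonds change. What does the ring look like there? You find that at 62% of the stretch of the path in which the bonds change the electronic energy at B3LYP-D3(BJ)/def2-SVP in the gas phase is 70.7 kcal/mol above the complex of the two partners, with H4-C3 at 1.39 Å (bond order 0.37), N4-C1 at 1.57 Å (0.78), N4-H4 at 1.31 Å (0.41), C1-C3 at 1.97 Å (0.44). How is that position to be judged? Judged by how far the bond changes have come, the transition state is central.

Now the two new bonds. According to the computed bond orders, at the transition state, N4-C1 is further along than H4-C3. And the two breaking bonds? Here at the transition state, C1-C3 and N4-H4 are about equally far along. Is there a resting place anywhere along the way? The computed profile answers that the path runs in one stage.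

How high is the top, then? The path's own level yields a 70.7 kcal/mol barrier in electronic energy above the complex of the two partners at B3LYP-D3(BJ)/def2-SVP in the gas phase. A second energy evaluation on the same geometries returns a 73.9 kcal/mol barrier in electronic energy above the complex of the two partners at ωB97M-V/def2-TZVP//B3LYP-D3(BJ)/def2-SVP in the gas phase.

Finally, go to the product end and check what remains between N4 and H4 and between C1 and C3: at 98% of the stretch of the path in which the bonds change the electronic energy at B3LYP-D3(BJ)/def2-SVP in the gas phase is 20.6 kcal/mol above the complex of the two partners, with H4-C3 at 1.08 Å (bond order 0.89), N4-C1 at 1.40 Å (1.06), N4-H4 at 1.86 Å (0.03), C1-C3 at 2.51 Å (0.02).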